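`NC(=O)[C@@H:3]1[CH:1]=[CH:5][CH2:8]1>>NC(=O)/[CH:3]=[CH:1]/[CH:5]=[CH2:8]`

`CC(C)(C)O[C@H:3]1[CH:1]=[CH:5][CH2:8]1>>CC(C)(C)O/[CH:3]=[CH:1]/[CH:5]=[CH2:8]`

The pair shown is made of two reactions of a single class: each time, from left to right as drawn, an electrocyclic ring opening of a cyclobutene.

One change separates the two structures: the group on C3. The carbamoyl member has a carbamoyl group there, joined through its carbonyl carbon; the tert-butoxy member has a tert-butoxy group, joined through its oxygen. Left-hand side of both reactions: a substituted cyclobutene, a carbon ring of four atoms. Its ring sequence is C3, C1, C5, C8, with the ring double bond drawn at C1-C5. Right-hand side of both: an open-chain diene, with C3 at one end and a methylene end at C8. C3-C8 breaks, and the ring is gone. C3-C1 rises to a double bond. C5-C8 rises to a double bond. C1-C5 drops to a single bond. On both sides the changed group sits directly on C3, an atom whose bonds change: on the left on the ring carbon bonded to C8, on the right on the diene's substituted end.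

Neither kind of energy has structures of its own: structures and harmonic frequencies are those of B3LYP-D3(BJ)/def2-SVP; one definition serves both members: right-hand side less left-hand side, taken between the reactant and the product, each at its lowest located minimum; a difference of 1.0 kcal/mol or less is too close to call; above that, the lower reaction energy is the more negative or less positive one; neither the level nor the medium changes: each number is a reaction energy at B3LYP-D3(BJ)/def2-SVP in the gas phase; in the free energies the temperature is 298.15 K and each molecule is an ideal gas at 1 atm.

The carbamoyl member has a reaction energy of -15.3 kcal/mol in electronic energy, the tert-butoxy member one of -17.0 kcal/mol; the tert-butoxy member's reaction energy is the lower of the two, by 1.7 kcal/mol.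

The carbamoyl member's reaction energy in free energy amounts to -16.8 kcal/mol, the tert-butoxy member's to -19.1 kcal/mol: the tert-butoxy member is lower in reaction energy by 2.3 kcal/mol.

The tert-butoxy member's reaction energy less the carbamoyl member's equals the energy of an exchange on paper, in which the tert-butoxy member's reaction runs forwards and the carbamoyl member's backwards.

From electronic energy to free energy, -1.5 kcal/mol is the shift of the carbamoyl member's reaction energy and -2.1 kcal/mol that of the tert-butoxy member's: the difference goes from -1.7 kcal/mol to -2.3 kcal/mol, a change of 0.6 kcal/mol.

In this class, where 177 pairs of 120 reactions are counted, 0.4 kcal/mol is the median size of a difference's change, 1.2 kcal/mol that of a reaction energy's shift; in eight pairs out of ten the change is 0.7 kcal/mol or less; for the 114 pairs that can be ranked in electronic energy, the ranking in free energy is the same in 108, reversed in none and too close to call in 6; the pairs counted for the class include this pair.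

In the case of one more pair from this class, the difference in free energy can be put equal to the one in electronic energy, a rule that is off by 0.7 kcal/mol or less eight times out of ten; of the 114 ranked pairs the ranking survives in 108; one reaction energy alone shifts by 1.2 kcal/mol in the median, at least double the 0.4 kcal/mol of a difference; what is measured is the change of the kind of energy, not the error of the harmonic treatment.

This pair's own difference changes by 0.6 kcal/mol between the two settings, within the rule's 0.7 kcal/mol; and the tert-butoxy member keeps the lower reaction energy from electronic energy to free energy.

How often such an estimate holds was counted on some computed cases of the class; for further cases it may hold less often.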